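`C[C:4](=[O:6])/[CH:5]=[C:8](/c1ccc(F)cc1)[CH3:3]`

The forecaster thought of the methyl carbon C3 and the carbonyl oxygen O6 as the two ends that mattered. On the page stand these two structures: `C[C:4](=[O:6])/[CH:5]=[C:8](/c1ccc(F)cc1)[CH3:3]>>C/[C:4]([OH:6])=[CH:5]/[C:8](c1ccc(F)cc1)=[CH2:3]`. As drawn, from left to right, this step is a [1,5] sigmatropic shift of hydrogen from a methyl group, cis to the carbonyl group, to the oxygen of an enone or enal, giving a dienol.

Read from the drawing, H3 leaves C3 and a new bond closes to O6. H3-O6 forms and H3-C3 breaks, C3-C8 rises to a double bond, C5-C4 rises to a double bond, C8-C5 drops to a single bond and C4-O6 drops to a single bond. The fluorophenyl group stands on C8 on both sides of the arrow.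

The forecaster pictured H3 bridging C3 and O6 in a cyclic arrangement. It reasoned that the ketone side was the more stable tautomer. The forecaster argued that the carbonyl double bond was worth more than the carbon-carbon double bond traded for it. The step should therefore be clearly endothermic. The forecaster inferred a transition state late along the path. The forecaster judged that a hydrogen in flight could reach no linear geometry in such a ring. The endothermicity should push the barrier upward. The polarization toward the oxygen should pull it slightly down. The forecaster concluded with a figure for the barrier, a length for H3-C3, a length for H3-O6 and a late transition state.

What has to be known, then, and in what order? Whether a single saddle point joins the two ends is the opening question. The path has a single stage, and the saddle point in the calculation carries a single imaginary frequency of 1772i cm-1.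

The next thing to pin down is what any height refers to. The level is ωB97M-V/def2-TZVP//B3LYP-D3(BJ)/def2-SVP in the gas phase, the energies are given in electronic energy and a barrier is counted from the minimum at the reactant end of the path, unless something else is named. What does the exchange of bonds cost between the two ends? The step comes out with a reaction energy of 8.9 kcal/mol between the minima at the two ends of the path, in electronic energy at ωB97M-V/def2-TZVP//B3LYP-D3(BJ)/def2-SVP in the gas phase.

How high is the pass itself? Level after level on the same structures (the saddle point and the minima on both sides, from B3LYP-D3(BJ)/def2-SVP), the barrier in electronic energy above the minimum at the reactant end of the path in the gas phase reads 26.0 kcal/mol at B3LYP-D3(BJ)/def2-SVP, 29.5 kcal/mol at B3LYP-D3(BJ)/6-31G(d), 28.3 kcal/mol at M06-2X/6-311+G(d,p), 28.7 kcal/mol at ωB97X-D/def2-TZVP and 28.4 kcal/mol at ωB97M-V/def2-TZVP. The blind forecast of 37.0 kcal/mol for the barrier in electronic energy above the minimum at the reactant end of the path at ωB97M-V/def2-TZVP//B3LYP-D3(BJ)/def2-SVP in the gas phase lies 8.6 kcal/mol over the calculated value.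

Where does the migrating hydrogen stand at the top of that pass? Each of its two bonds needs checking on its own. The path opens with H3-C3 measuring 1.09 Å at the reactant end of the path. The saddle point then has H3-C3 measuring 1.40 Å at the transition state. The forecast of 1.42 Å for H3-C3 is 0.02 Å longer than the calculated value and counts as a hit.

Now the oxygen side of H3. The path closes with H3-O6 measuring 0.97 Å at the product end of the path. The saddle point has H3-O6 measuring 1.24 Å at the transition state. The forecast of 1.25 Å for H3-O6 is 0.01 Å longer than the calculated value and counts as a hit.

What is H3 doing in the motion across the saddle point? Of the stretching of the two forming and breaking bonds in the imaginary mode, H3-O6 makes up 53%, and of the stretching of the two forming and breaking bonds in the imaginary mode, H3-C3 makes up 47%.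

Distances alone leave open how far each bond has come, and for that question a bond order is needed. By bond order is meant the Wiberg bond order in the IAO basis, by charge the IAO charge, at B3LYP-D3(BJ)/def2-SVP. Around H3 the saddle point has an H3-O6 bond order of 0.42 at the transition state beside an H3-C3 bond order of 0.43. What about the heavy atoms of the chain? On the carbon side stand a C3-C8 bond order of 1.34 and a C8-C5 bond order of 1.35. Toward the oxygen stand a C5-C4 bond order of 1.37 and a C4-O6 bond order of 1.41.

How far along the path does all this place the saddle point? H3-O6 has made 51% of its change in bond order, and H3-C3 has made 55% of its change in bond order. On average the two forming and breaking bonds stand at 53% of their change in bond order. At the transition state, H3-C3 and H3-O6 are about equally far along. The blind forecast that the transition state would be late does not hold: the saddle point is central.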